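`CC(C)O[C:7](=[CH2:4])[CH2:8][O:5][S@@:6](C)=O`

An isopropoxy group sits on C7, the middle carbon of the chain C4, C7, C8, and a methyl group and a doubly bonded oxygen sit on S6, in the reaction `CC(C)O[C:7](=[CH2:4])[CH2:8][O:5][S@@:6](C)=O>>CC(C)O[C:7]([CH2:4][S@:6](C)(=O)=[O:5])=[CH2:8]`. The step drawn here, read from left to right, is a [2,3] rearrangement of an allyl sulfinate to an allyl sulfone.

What is the molecule on the left? It is an open chain with two methylene carbons, C4 and C8, each carrying two hydrogens. C4 is the methylene end, doubly bonded to C7. C8 links C7 to O5, and O5 links C8 to S6. S6 has three neighbours, O5, the methyl carbon and the doubly bonded oxygen, and it is drawn with a defined configuration.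

What is the molecule on the right? It is again an open chain, with S6 now carrying four neighbours: the methyl carbon, two oxygens and a methylene carbon. Both oxygens are doubly bonded to S6.

Which bonds differ between the two sides? C4-S6 is the new bond, and C8-O5 is lost. C7-C8 rises to a double bond, C4-C7 drops to a single bond, and O5-S6 rises to a double bond.

The geometries come from B3LYP-D3(BJ)/def2-SVP and stay the same at both levels; a reaction energy is the difference between the reactant and the product, each at its lowest located minimum; the comparison is of electronic energies in the gas phase. This step's reaction energy reads 2.1 kcal/mol at B3LYP-D3(BJ)/def2-SVP and -13.0 kcal/mol at ωB97M-V/def2-TZVP; the shift is -15.1 kcal/mol; so the reaction energy changes sign with the level. Over 97 counted steps of this class, the shift has its median at -14.6 kcal/mol; -15.5 kcal/mol to -13.5 kcal/mol holds eight of ten; this step, one of those counted, lies inside that span. With a further step of this class in hand, its reaction energy at B3LYP-D3(BJ)/def2-SVP less 14.6 kcal/mol stands for the one at ωB97M-V/def2-TZVP, give or take 1.1 kcal/mol, that span's farthest reach from its median; the margin tells how well the one level can stand in for the other in this class, not how accurate either is. Worked on this step, 2.1 kcal/mol less 14.6 kcal/mol makes -12.5 kcal/mol; the calculation at ωB97M-V/def2-TZVP has -13.0 kcal/mol; 0.5 kcal/mol apart, inside the margin.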